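In this case the forecaster could see the structures, the bonds that change, the level and the medium, and it could see no number of the calculation. The reaction as drawn is `O=[C:8]1[CH2:4][CH:7]=[C:1](C2CC2)[C@@H:2](c2ccccc2)[O:3]1>>O=[C:8]=[O:3].c1ccc(/[CH:2]=[C:1](/C2CC2)[CH:7]=[CH2:4])cc1`. As drawn, from left to right, this step is a retro-hetero-Diels-Alder loss of carbon dioxide from a 3,6-dihydro-2-pyranone to a diene.

The ring of the reactant has six members. It runs through O3, C8, C4, C7, C1 and C2. C2 carries a phenyl group, C1 carries a cyclopropyl group, and C4 is a methylene between C8 and C7. C4-C8 and C2-O3 break, and C8 leaves with O3 as carbon dioxide. C7-C1 drops to a single bond. C4-C7 rises to a double bond, C1-C2 rises to a double bond, and O3-C8 rises to a double bond.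

The forecaster reasoned that the phenyl group on C2 would delocalize the partial positive or radical character growing there as C2-O3 stretched. It thought that the cyclopropyl group on C1 would stabilise the emerging double bond between C1 and C2. The forecaster assumed that C4-C8 would gain no such help at its unsubstituted methylene end. C2-O3 was therefore expected to be the more broken of the two at the transition state, and C4-C8 was expected to lag while still clearly stretched. The forecaster reasoned that the forming carbon dioxide should already be bending toward linearity. The forecaster concluded that both bonds would be stretched yet unsevered and that the product-side conjugation would be only partly built; it inferred that the transition state would sit centrally between reactant and products. The forecaster reasoned that reaching the cyclic transition state from a puckered ring would cost energy. It thought that benzylic and cyclopropyl stabilisation, the driving force of forming linear carbon dioxide and a conjugated diene, and the neglect of thermal corrections would all pull the barrier down, but it was mistaken about the last: those corrections, with zero-point energy included, normally lower the barrier of such a fragmentation, so neglecting them leaves it higher.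

Start with the geometry. For C4-C8 the optimised structures have a C4-C8 distance of 1.52 Å at the reactant end of the path and a C4-C8 distance of 1.78 Å at the transition state. The forecast of 2.10 Å for C4-C8 was 0.32 Å too long. The second breaking bond, C2-O3, shows a C2-O3 distance of 1.44 Å at the reactant end of the path and a C2-O3 distance of 2.28 Å at the transition state. The forecast of 2.25 Å for C2-O3 was 0.03 Å too short, which counts as a hit.

The electronic picture comes next, and the charges are IAO charges and the bond orders are of Wiberg's kind, in the IAO basis, at B3LYP-D3(BJ)/def2-SVP. Turning to the two breaking bonds, the bond order of C2-O3 at the transition state, 0.21, is smaller than that of C4-C8, 0.60. C4-C8 has made 37% of its change in bond order at the transition state, and C2-O3 has made 76% of its change in bond order. On average the two breaking bonds stand at 57% of their change in bond order, and the structure has a synchronicity of 0.66 at the transition state. Around the ring the calculation has a C4-C7 bond order of 1.29 at the transition state, a C1-C2 bond order of 1.37 and a C7-C1 bond order of 1.42. For O3-C8 the computed value is an O3-C8 bond order of 1.53. At O3 the charges are a charge of -0.34 e on O3 at the reactant end of the path and a charge of -0.46 e on O3 at the transition state. At C8 they are a charge of 0.52 e on C8 at the reactant end of the path and a charge of 0.54 e on C8 at the transition state. The path runs in one stage, and along the path C4-C8 lags behind C2-O3. The blind forecast that the transition state would be central holds: this is a central transition state.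

The energy of the step remains. What follows is electronic energy at ωB97X-D/def2-SVP on geometries from B3LYP-D3(BJ)/def2-SVP in the gas phase wherever nothing else is named, with each barrier counted from the reactant at its lowest located minimum. The step carries a reaction energy of 7.6 kcal/mol in electronic energy between the separate, relaxed molecules of the two sides at ωB97X-D/def2-SVP//B3LYP-D3(BJ)/def2-SVP in the gas phase. A continuum medium enters next. Going from the gas phase to a conductor-like polarizable continuum model of acetonitrile at B3LYP-D3(BJ)/def2-SVP, in electronic energy, lowers the barrier, counted from the reactant at its lowest located minimum, by 2.9 kcal/mol. Going from the gas phase to a conductor-like polarizable continuum model of toluene at B3LYP-D3(BJ)/def2-SVP, in electronic energy, lowers the barrier, counted from the reactant at its lowest located minimum, by 1.5 kcal/mol. The height of the barrier comes last. Keeping the structures of the saddle point and of the minima on both sides as B3LYP-D3(BJ)/def2-SVP gave them, the barrier in electronic energy above the reactant at its lowest located minimum in the gas phase is 40.0 kcal/mol at B3LYP-D3(BJ)/def2-SVP, 50.7 kcal/mol at M06-2X/6-31G(d), 48.2 kcal/mol at ωB97M-V/def2-TZVP, 46.1 kcal/mol at ωB97X-D/def2-TZVP and 49.4 kcal/mol at ωB97X-D/def2-SVP. The blind forecast of 32.0 kcal/mol for the barrier in electronic energy above the reactant at its lowest located minimum at ωB97X-D/def2-SVP//B3LYP-D3(BJ)/def2-SVP in the gas phase was 17.4 kcal/mol too low.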